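`O=[S@:2]1[CH2:9][CH:3]=[CH:6][C@H:7](c2ccoc2)[O:4]1`

Bonds to track, by label: C9-S2 and C7-O4 in `O=[S@:2]1[CH2:9][CH:3]=[CH:6][C@H:7](c2ccoc2)[O:4]1>>O=[S:2]=[O:4].c1cc(/[CH:7]=[CH:6]\[CH:3]=[CH2:9])co1`. The step drawn here, read from left to right, is a retro-hetero-Diels-Alder loss of sulfur dioxide from a sultine to a diene.

Left side, one molecule: the sultine `O=[S@:2]1[CH2:9][CH:3]=[CH:6][C@H:7](c2ccoc2)[O:4]1`, a six-membered ring running S2, C9, C3, C6, C7, O4 and back to S2. Right side, two molecules: sulfur dioxide, `O=[S:2]=[O:4]`, and the diene `[CH2:9]=[CH:3]/[CH:6]=[CH:7]\c1ccoc1`. C9-S2 breaks and C7-O4 breaks, which opens the ring on both sides of the S2-O4 link. No two atoms that stand apart in the sultine are bonded on the product side; the new features are double bonds. O4-S2 rises to a double bond, and S2 with O4 and the unlabelled oxygen makes up sulfur dioxide. In the carbon chain, C9-C3 rises to a double bond, C3-C6 drops to a single bond, and C6-C7 rises to a double bond. At the reacting atoms, C9 is a methylene carbon. C7 carries one hydrogen and the furan ring, joined through a carbon that has no bond to the furan oxygen. S2 bears the unlabelled oxygen as a double bond. S2 and C7 are both drawn as stereocentres in the sultine. In the diene, the furan ring and C3 are drawn cis across C6-C7.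

Each reaction energy is taken between the separate, relaxed molecules of the two sides; electronic energies in the gas phase are used throughout; one set of geometries, optimised at B3LYP-D3(BJ)/def2-SVP, serves both levels. From B3LYP/def2-SVP to B3LYP-D3(BJ)/def2-SVP this step's reaction energy goes from 4.6 kcal/mol to 11.3 kcal/mol; that is a shift of +6.7 kcal/mol. Over 326 counted steps of this class, the median shift is +7.7 kcal/mol, with eight of ten between +6.0 kcal/mol and +8.9 kcal/mol; among those counted, this step lies inside that span. As to a further step of the class, add 7.7 kcal/mol to its reaction energy at B3LYP/def2-SVP to estimate the one at B3LYP-D3(BJ)/def2-SVP, usually to within 1.7 kcal/mol, that span's farthest reach from its median; it is the shift's spread that the margin measures: how near either level comes to the true value is another matter. This step by the rule: 4.6 kcal/mol plus 7.7 kcal/mol comes to 12.3 kcal/mol; the calculation at B3LYP-D3(BJ)/def2-SVP has 11.3 kcal/mol; 1.0 kcal/mol apart, inside the margin.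

How often such an estimate holds was counted on some computed cases of the class; for further cases it may hold less often.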